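`C[N+:9]([B-:8](F)(F)[CH2:5][C:6](c1cccc(C#N)c1)=[CH2:3])=[CH2:1]>>C[N:9]([B:8](F)F)[CH2:1][CH2:3][C:6](c1cccc(C#N)c1)=[CH2:5]`

`C[N+:9]([B-:8](F)(F)[CH2:5][C:6](c1ccc(F)cc1)=[CH2:3])=[CH2:1]>>C[N:9]([B:8](F)F)[CH2:1][CH2:3][C:6](c1ccc(F)cc1)=[CH2:5]`

As drawn, from left to right, either reaction is a transfer of the allyl group from boron to the imine carbon within the adduct of an allylborane with an imine, over a ring of six, giving an aminoborane.

The single change between the two structures lies on the aryl ring carried by C6: the 3-cyanophenyl member has a cyano group meta to C6, and the 4-fluorophenyl member has a fluorine atom para to C6. Each reactant is neutral overall and holds two formal charges. The positive nitrogen N9 carries a methyl group and a double bond to the methylene carbon C1. The negative boron B8 carries two fluorine atoms and is bonded to N9 and to the methylene carbon C5. C5 is bonded to C6, which has a double bond to the terminal methylene carbon C3.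

In both reactions, the new bond C3-C1 forms and C5-B8 breaks. C3-C6 drops to a single bond, C6-C5 rises to a double bond, and N9-C1 drops to a single bond. The reacting atoms C1, C3, C6, C5, B8 and N9 make up the ring of the transfer. C6 keeps its three neighbours, while C3 and C5, the atoms next to it, each change a neighbour. The changed substituent stands further off, on the aryl ring attached to C6.

Each product has no formal charges. N9 carries the methyl group, B8 with its two fluorine atoms, and C1. C1 is bonded to C3, and C3 to C6, which carries the aryl ring and a double bond to the terminal methylene carbon C5.

The geometries come from B3LYP-D3(BJ)/def2-SVP for both levels; which barrier is the lower is said only for gaps over 1.0 kcal/mol; the numbers compared are electronic energies in the gas phase; the zero of both barriers is the reactant at its lowest located minimum.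

The 3-cyanophenyl member comes to a barrier of 4.7 kcal/mol at B3LYP-D3(BJ)/def2-SVP, the 4-fluorophenyl member to one of 3.2 kcal/mol; between the two lies a gap of 1.5 kcal/mol, the 4-fluorophenyl member being the lower.

At ωB97M-V/def2-TZVP one finds a barrier of 8.9 kcal/mol for the 3-cyanophenyl member and of 6.5 kcal/mol for the 4-fluorophenyl member; between the two lies a gap of 2.4 kcal/mol, the 4-fluorophenyl member being the lower.

The 3-cyanophenyl member's barrier moves by +4.2 kcal/mol from B3LYP-D3(BJ)/def2-SVP to ωB97M-V/def2-TZVP, the 4-fluorophenyl member's by +3.3 kcal/mol; with its sign, as the 4-fluorophenyl member's barrier less the 3-cyanophenyl member's, the gap reads -1.5 kcal/mol and then -2.4 kcal/mol: a move of 0.9 kcal/mol.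

Over 182 counted pairs, made of 134 reactions of this class, the median size of a barrier's move is 4.0 kcal/mol, that of a gap's move 0.5 kcal/mol; 0.9 kcal/mol or less is the move of eight gaps in ten; 117 of the pairs have a gap that is called at B3LYP-D3(BJ)/def2-SVP: at ωB97M-V/def2-TZVP the order is kept in 112 of these, turned round in none and too close to call in 5; this pair is among those counted.

For a further pair of this class, what the gap is at B3LYP-D3(BJ)/def2-SVP serves as the estimate at ωB97M-V/def2-TZVP, and eight of ten stay within 0.9 kcal/mol of that; a barrier by itself moves by 4.0 kcal/mol in the median, at least twice as far as a gap (0.5 kcal/mol); these numbers leave aside how near either level comes to the truth.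

With 0.9 kcal/mol, the move of this pair's gap lies within the allowance of 0.9 kcal/mol; the 4-fluorophenyl member has the lower barrier at B3LYP-D3(BJ)/def2-SVP and at ωB97M-V/def2-TZVP alike: the order holds.

How often such an estimate holds was counted on some computed cases of the class; for further cases it may hold less often.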